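Look at `C[C@:7]1(c2cc(F)cc(F)c2)[CH:3]=[CH:6][CH2:1]1>>C/[C:7](c1cc(F)cc(F)c1)=[CH:3]/[CH:6]=[CH2:1]` and tell me: which bonds have to be made and broken among C7, C3, C6 and C1? Start with the one that is plainly lost. C7-C1 breaks, and it is a ring bond, so the ring opens. What about the other three? C7-C3 rises to a double bond, C6-C1 rises to a double bond, and C3-C6 drops to a single bond. No atom is added or taken away, and no two atoms that were apart become joined, so you are looking at two isomers.

Now read the left-hand structure with care. What is it? A cyclobutene: a four-membered ring with one double bond. C3 and C6 carry that double bond, with one hydrogen each. C1 is the methylene carbon of the ring. C7 bears a methyl group and a difluorophenyl group, and the two fluorines sit meta to each other on that aryl ring.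

How many electron pairs have to travel? Two: the pair of C7-C1 and the second pair of the drawn double bond C3-C6. They end up as the second pairs of C7-C3 and C6-C1. The hydrogens stay on their carbons throughout.

What does the right-hand structure look like, then? It is an open-chain conjugated diene. C1 is now its terminal methylene, and C7 is the alkene carbon holding the methyl and aryl groups. C7 is a stereocentre as drawn, with four different groups on it. In the diene that stereocentre is gone, and the C7-C3 double bond has a definite geometry instead: the methyl group stands opposite C6, and the aryl group on the same side as C6.

How high is the saddle point between ring and chain?

No structure was relaxed in a solvent: each number there rests on single points at the gas-phase geometries and is set against the gas phase; energies are electronic, at B3LYP-D3(BJ)/def2-SVP, the barrier counted from the minimum at the reactant end of the path; 0.5 kcal/mol or less counts as about the same. For this ring opening, the calculation gives a barrier of 32.8 kcal/mol in the gas phase. With the conductor-like model, acetonitrile lowers the barrier by 0.6 kcal/mol; toluene lowers it by 0.3 kcal/mol: the second counts as about the same as in the gas phase. With SMD, acetonitrile lowers the barrier by 0.1 kcal/mol; toluene raises it by 0.2 kcal/mol: both count as about the same as in the gas phase. The conductor-like model and SMD lie within 0.5 kcal/mol of each other in the barrier, for each solvent. By charge is meant the IAO charge. The labelled atoms are the four ring carbons as drawn, C7 with its methyl and aryl groups, the alkene carbons C3 and C6, and the methylene carbon C1, and the bonds that change at them are C7-C1, C7-C3, C6-C1 and C3-C6. The labelled atoms bear about as much charge, whatever its sign, at the transition state as at the reactant end of the path. Of every 100 steps computed alike whose labelled atoms bear about as much charge, signs aside, at the transition state, acetonitrile in the conductor-like model lowers the barrier in 55, leaves it about the same in 33 and raises it in 12: this step is one of the 55 with the lower barrier; in SMD acetonitrile leaves this step's barrier about the same.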